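On seeing `[N+]([O-])(=O)c1cccc(c1)/C=N/Nc1c[n:8]c2ccccc2n1.[CH2:4]([Br:5])C=C>>c1(cccc(/C=N/Nc2c[n+:8]([CH2:4]C=C)c3ccccc3n2)c1)[N+](=O)[O-].[Br-:5]` the forecaster thought of two neutral partners that become a cation and a bromide ion. It reasoned that this separation of charge should raise the barrier.

The drawing shows an SN2 attack on an alkyl halide by the ring nitrogen of a pyridine-type heteroarene. Two bonds change: N8-C4 forms and C4-Br5 breaks. In the product N8 carries a formal positive charge and bromide stands alone as an anion.

How willing is N8 to attack? The forecaster expected a poor nucleophile, since the second ring nitrogen and the fused benzene ring should withdraw electron density from N8. It reasoned that the hydrazone nitrogen could donate, but that N8 should gain little from it, sitting meta to that carbon. The remote nitro group should pull slightly further, though the large conjugated system could absorb some of the developing charge. A nearby hydrogen on the benzo ring was thought to hinder N8 modestly.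

What does the other partner offer? The vinyl group next to C4 should lower the barrier by overlap at that carbon, and bromide should be a good leaving group. The forecaster concluded that the weak nucleophile and the hindrance should roughly cancel this allylic activation.

Where should the two bonds stand at the saddle point? The forecaster pictured C4-Br5 strongly stretched and N8-C4 fairly short. It reasoned that charge would have to separate substantially before any stabilisation came.

How large is the barrier? A neural network potential named OrbMol v2 supplied both energies and geometries. Gas-phase electronic energy is meant, counted from the complex of the two partners, except where stated. The calculation arrives at a 37.6 kcal/mol barrier; the blind guess of 24.0 kcal/mol for the barrier proved 13.6 kcal/mol too low. The path began from one starting conformer.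

What is the arrangement around C4 at the saddle? The computed structure has an angle N8-C4-Br5 of 169° at the transition state.

And the electrons? GFN2-xTB provided the Wiberg bond orders and the charges. The computed structure carries an N8-C4 bond order of 0.47 at the saddle point and a C4-Br5 bond order of 0.33. On charge, the substrate has given up charge at the saddle point, and the allyl bromide has taken up charge at the saddle point.

How long is the new bond? The product side has an N8-C4 separation of 1.48 Å at the path's product end. The saddle point shows N8-C4 at 1.87 Å in the transition structure; the forecast of 2.03 Å for N8-C4 turned out 0.16 Å too long.

And the bond to bromine? The reactant side has C4-Br5 of length 1.96 Å in the path's first minimum. The saddle point shows C4-Br5 measuring 2.60 Å in the transition structure; the forecast of 2.47 Å for C4-Br5 lay 0.13 Å too short. The potential was trained to match ωB97M-V with def2-TZVPD.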